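`FC(F)(F)/[CH:3]=[CH:2]/[CH:1]=[CH2:4].CC(=O)OC[CH:7]=[O:6]`

We start with what is drawn on the board. C3 carries the trifluoromethyl group, its neighbour C2 carries only hydrogen, and C4 is a bare methylene end. On the other molecule C7 is the aldehyde carbon, double-bonded to O6, with the acetoxymethyl group as its one carbon substituent. The step we want to follow is `FC(F)(F)/[CH:3]=[CH:2]/[CH:1]=[CH2:4].CC(=O)OC[CH:7]=[O:6]>>CC(=O)OC[C@@H:7]1[C@H:3](C(F)(F)F)[CH:2]=[CH:1][CH2:4][O:6]1`. As drawn, from left to right, this step is a hetero-Diels-Alder reaction of a diene with a heterodienophile. The new bonds are C3-C7 and C4-O6, and they close a ring of six atoms that holds O6. C7-O6 drops to a single bond. C3-C2 and C1-C4 each drop to a single bond too, and C2-C1 rises to a double bond. The path we follow is the endo one, with the acetoxymethyl group as the reference group.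

How hard should this be, from the structures alone? One would expect a carbonyl to be a poor partner for a neutral diene. The forecaster reasoned that the carbon-oxygen double bond was strong and its pi system polarized without being activated. The forecaster thought the trifluoromethyl group would drain electron density from the diene. It judged the orbital match poor in both directions. The acetoxymethyl group should give little help by induction, and the forecaster concluded that the uncatalyzed thermal step would be a hard one. For the overall energy, the forecaster reasoned that two pi bonds were traded for two sigma bonds and a ring. A carbonyl case should run downhill, though by less than an all-carbon one, and the two substituents should add little.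

Before we write any energy down, unless the sentence names something else, read every energy as electronic energy at ωB97M-V/def2-TZVP on geometries from B3LYP-D3(BJ)/def2-SVP in the gas phase and every barrier as measured from the separated molecules. The calculation places the saddle point at a 23.1 kcal/mol barrier in electronic energy above the separated molecules at ωB97M-V/def2-TZVP//B3LYP-D3(BJ)/def2-SVP in the gas phase. The blind forecast of 30.0 kcal/mol for the barrier in electronic energy above the separated molecules at ωB97M-V/def2-TZVP//B3LYP-D3(BJ)/def2-SVP in the gas phase turned out 6.9 kcal/mol too high.

Now we walk through the kinds of energy, starting from that bare number. The next line on the board holds a 25.4 kcal/mol barrier in electronic energy with zero-point energy above the separated molecules at ωB97M-V/def2-TZVP//B3LYP-D3(BJ)/def2-SVP in the gas phase. Then comes a 24.3 kcal/mol barrier in enthalpy above the separated molecules at ωB97M-V/def2-TZVP//B3LYP-D3(BJ)/def2-SVP in the gas phase. From there we pass to a 39.7 kcal/mol barrier in free energy (harmonic, 1 atm) above the separated molecules at ωB97M-V/def2-TZVP//B3LYP-D3(BJ)/def2-SVP in the gas phase. The treatment of low modes after Grimme gives each vibration an entropy between that of a harmonic oscillator and that of a free rotor, the softer the vibration the closer to the rotor, while zero-point energy and enthalpy stay harmonic. That treatment leaves us with a 40.4 kcal/mol barrier in free energy (low modes after Grimme, 1 atm) above the separated molecules at ωB97M-V/def2-TZVP//B3LYP-D3(BJ)/def2-SVP in the gas phase. Turning to the standard state, we write a 37.8 kcal/mol barrier in free energy (harmonic, 1 M) above the separated molecules at ωB97M-V/def2-TZVP//B3LYP-D3(BJ)/def2-SVP in the gas phase. The matching entry for the low-mode treatment is a 38.5 kcal/mol barrier in free energy (low modes after Grimme, 1 M) above the separated molecules at ωB97M-V/def2-TZVP//B3LYP-D3(BJ)/def2-SVP in the gas phase.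

Last comes where the step leads. The path ends with a reaction energy of -22.6 kcal/mol in electronic energy between the minima at the two ends of the path at ωB97M-V/def2-TZVP//B3LYP-D3(BJ)/def2-SVP in the gas phase. We also note a reaction energy of -20.4 kcal/mol in electronic energy between the minima at the two ends of the path at B3LYP-D3(BJ)/def2-SVP in the gas phase. The final entry is a reaction energy of -27.7 kcal/mol in electronic energy between the separate, relaxed molecules of the two sides at ωB97M-V/def2-TZVP//B3LYP-D3(BJ)/def2-SVP in the gas phase. The blind forecast of -19.0 kcal/mol for the reaction energy in electronic energy between the separate, relaxed molecules of the two sides at ωB97M-V/def2-TZVP//B3LYP-D3(BJ)/def2-SVP in the gas phase turned out 8.7 kcal/mol too high.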